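The groups at the reacting atoms can be read from the drawing, `N[O:4][C:9](N)=O.C[CH:5]=[CH2:6]>>C[CH:5]([C:9](N)=O)[CH2:6][O:4]N`. A carbon-carbon bond forms, a carbon-oxygen bond forms, a carbon-oxygen bond breaks and a carbon-carbon double bond becomes a single bond: this step and the other members of its class, steps that start from two molecules, taken from a public data set and computed anew, share this pattern of bonds. The class takes in which changing bonds share an atom and leaves out all else in a structure; in size the members go up to 10 non-hydrogen atoms. The carbamate `N[O:4][C:9](N)=O` carries three heteroatoms on its carbonyl carbon C9: the carbonyl oxygen, an amino group and O4. O4 in turn bears a second amino group, which places a nitrogen-oxygen single bond right next to the reacting carbon-oxygen bond. The alkene `[CH2:6]=[CH:5]C` is propene: C5 bears a methyl group and one hydrogen, and C6 is the terminal methylene end of the double bond. Four atoms react: C5 and C6 of the alkene, C9 and O4 of the carbamate. In this step C9-O4 breaks, C5-C9 forms and C6-O4 forms, while C5-C6 drops to a single bond. At the saddle point these four atoms form a ring of four atoms. The product `C[CH:5]([CH2:6][O:4]N)[C:9](N)=O` is defined by its new bonds: through C5-C9, C5 now bears a primary amide group beside its methyl group and hydrogen, and through C6-O4, the methylene carbon C6 bears the aminooxy group. The geometries come from B3LYP-D3(BJ)/def2-SVP; the barriers, electronic energies in the gas phase, count from the separated molecules. This step's barrier is 60.1 kcal/mol at B3LYP/def2-SVP and 53.8 kcal/mol at B3LYP-D3(BJ)/def2-SVP: it moves by -6.3 kcal/mol. Among the 179 steps of its class computed alike the median move is -6.4 kcal/mol; between -8.1 kcal/mol and -5.2 kcal/mol lie eight of ten: this step lies inside that span. What carries over to a next step computed alike is the barrier at B3LYP/def2-SVP plus the class's median, with an allowance of 1.7 kcal/mol, as an estimate of the barrier at B3LYP-D3(BJ)/def2-SVP: the sum lay that near in eight of ten or more of the steps counted. If nothing is added, this step's barrier at B3LYP/def2-SVP is 6.3 kcal/mol off the one at B3LYP-D3(BJ)/def2-SVP; adding the median gives 53.7 kcal/mol and leaves 0.1 kcal/mol: within the allowance. The 179 steps counted include this step.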